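`CS/[CH:7]=[CH:1]/[CH:6]=[CH2:2].CC(=O)OC[CH:8]=[O:5]`

Start at the aldehyde carbon. In every member of this series the carbonyl carbon C8 carries one hydrogen and one group, and that group is all that varies. The other partner is always the diene `[CH2:2]=[CH:6]/[CH:1]=[CH:7]/SC`, with a methylthio group on its end carbon C7 and a bare methylene at its other end, C2. The acetoxymethyl member, drawn with its labels, is `CS/[CH:7]=[CH:1]/[CH:6]=[CH2:2].CC(=O)OC[CH:8]=[O:5]>>CS[C@H:7]1[CH:1]=[CH:6][CH2:2][O:5][C@@H:8]1COC(C)=O`.

The drawing tells you what has to happen. C7-C8 forms and C2-O5 forms in the same step, and the reacting atoms make a ring of six atoms at the transition state. C8-O5 drops to a single bond. C7-C1 and C6-C2 drop to single bonds as well, and C1-C6 rises to a double bond. The product is a six-membered ring holding one oxygen, O5, and one carbon-carbon double bond. The methylthio group and the varied group end up on neighbouring ring carbons, C7 and C8, right beside the new carbon-carbon bond.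

The five aldehydes fall into two groups as drawn. In the first, the group on C8 holds only carbon and hydrogen: the straight three-carbon chain of propyl in `CCC[CH:8]=[O:5]`, and the four-membered ring of cyclobutyl in `[O:5]=[CH:8]C1CCC1`, joined through a ring carbon. In the second, the carbon attached to C8 bears other atoms. In `O=CC(F)F` it carries two fluorines. In `O=CC1OCCO1` it carries the two oxygens of a five-membered ring. In `CC(=O)OCC=O` it carries one oxygen, the one of an ester group, whose carbonyl stands one atom out from that oxygen.

The forecaster reasoned that the sulfur would raise the occupied orbital of the diene. The forecaster expected that the barrier would fall as the aldehyde carbonyl got poorer in electrons and would climb as the group on C8 pushed electrons into it. It judged that the two fluorines would make the difluoromethyl group the strongest pull and would give the lowest barrier. The forecaster thought that the two oxygens of the 1,3-dioxolan-2-yl group would also pull strongly and would put that member second. The single oxygen of the acetoxymethyl group should pull less and should put that member third. The two alkyl groups were expected to push electrons in and to raise the barrier. Propyl should have the weaker influence of the two and should come fourth. The forecaster argued that cyclobutyl would push harder and would take up more room next to the new bond, which would give it the highest barrier of all five.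

A note on the energies: unless something else is named, barriers are counted from the separated molecules and given in electronic energy, in the gas phase, at ωB97M-V/def2-TZVP//B3LYP-D3(BJ)/def2-SVP. Each member's transition state is the exo one; the endo paths are not compared here.

The blind forecast that the barriers would rise in the order the difluoromethyl member, the 1,3-dioxolan-2-yl member, the acetoxymethyl member, the propyl member and the cyclobutyl member does not hold: in rising order of the barrier in electronic energy above the separated molecules at ωB97M-V/def2-TZVP//B3LYP-D3(BJ)/def2-SVP in the gas phase: the 1,3-dioxolan-2-yl member, 20.5 kcal/mol; the difluoromethyl member, 22.9 kcal/mol; the acetoxymethyl member, 25.5 kcal/mol; the cyclobutyl member, 27.1 kcal/mol; the propyl member, 29.0 kcal/mol. These barriers span a range of 8.5 kcal/mol between the lowest and the highest value of the barrier in electronic energy above the separated molecules at ωB97M-V/def2-TZVP//B3LYP-D3(BJ)/def2-SVP in the gas phase in the series.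

Next question: what is the reaction energy of each member? The members line up in rising order of the reaction energy in electronic energy between the separate, relaxed molecules of the two sides at ωB97M-V/def2-TZVP//B3LYP-D3(BJ)/def2-SVP in the gas phase: the 1,3-dioxolan-2-yl member, -30.7 kcal/mol, and the difluoromethyl member, -30.6 kcal/mol, about the same; the acetoxymethyl member, -27.5 kcal/mol, and the cyclobutyl member, -26.8 kcal/mol, about the same; the propyl member, -24.9 kcal/mol.

Does the reaction energy go along with the barrier here?

Among the five members, in every pair that differs in both, the lower barrier in electronic energy above the separated molecules at ωB97M-V/def2-TZVP//B3LYP-D3(BJ)/def2-SVP in the gas phase goes with the lower reaction energy between the separate, relaxed molecules of the two sides; in two further pairs the barrier differs though the reaction energy does not.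

Now to the transition state itself. For the numbers there, charges are IAO charges and bond orders are Wiberg bond orders in the IAO basis, at B3LYP-D3(BJ)/def2-SVP. The transition state is central in all five members. Of the two new bonds, C7-C8 and C2-O5 are about equally far along at the transition state of the cyclobutyl member, and C2-O5 and C7-C8 are about equally far along at the transition state of the propyl member. The two forming bonds have made 45% of their change in bond order on average at the transition state of the acetoxymethyl member, and the two forming bonds have made 41% of their change in bond order on average at the transition state of the difluoromethyl member.

The charge on the aldehyde carbon comes next, member by member. The calculation gives 0.13 e on C8 at the transition state of the acetoxymethyl member, 0.15 e on C8 at the transition state of the cyclobutyl member and 0.15 e on C8 at the transition state of the propyl member. Beside these stand 0.09 e on C8 at the transition state of the difluoromethyl member and 0.12 e on C8 at the transition state of the 1,3-dioxolan-2-yl member.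

Does the charge on C8 go along with the barrier here?

Among the five members, in five of the six pairs that differ in both, the lower barrier in electronic energy above the separated molecules at ωB97M-V/def2-TZVP//B3LYP-D3(BJ)/def2-SVP in the gas phase goes with the less positive charge on C8 at the transition state, in the other one with the more positive; in four further pairs the barrier differs though that charge does not.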